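`[H]/[N:6]=[CH:4]/[CH:5]=[CH:1]/O.C=[CH:8]C`

The bonds that change lie in a ring of six atoms: C1, C5, C4 and N6 of the first partner, then H8 and C8 of the second. The first partner is `[H]/[N:6]=[CH:4]/[CH:5]=[CH:1]/O`, a chain in which N6 is doubly bonded to C4, C4 is singly bonded to C5, and C5 is doubly bonded to C1, the carbon that bears the hydroxyl group. The second partner is `C=[CH:8]C`, where C8 carries a methyl group, a double bond to a terminal methylene carbon, and the hydrogen H8. The product is `C=[C:8](C)[CH:1](O)/[CH:5]=[CH:4]\[NH2:6]`.

Reading the two sides against each other gives the list of changes. C1-C8 forms and joins the two molecules. N6-H8 forms, and C8-H8 breaks, so that H8 passes from carbon to nitrogen. Within the chain, N6-C4 drops to a single bond, C5-C4 rises to a double bond, and C1-C5 drops to a single bond. The double bond between C8 and the methylene carbon is drawn the same on both sides, as is the hydroxyl group on C1.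

The drawn structures leave several things open. Does the path run through one stage or through several? Where on the path does the transition state lie? How far has H8 left C8, and how far has it reached N6, when the energy is at its top? How high is that top?

Two conventions are needed to read the path. For the energies, unless something else is named, an energy here is an electronic energy at B3LYP-D3(BJ)/def2-SVP in the gas phase, and a barrier is counted from the complex of the two partners. For the bonds, bond orders are Wiberg bond orders in the IAO basis.

As to the course of the reaction, the path has a single stage. The place to look at next is the middle of the ring, where H8 stands between C8 and N6 and where C1 faces C8: the calculation finds that at 51% of the stretch of the path in which the bonds change the electronic energy at B3LYP-D3(BJ)/def2-SVP in the gas phase is 33.0 kcal/mol above the complex of the two partners, with C1-C8 at 2.16 Å (bond order 0.28), N6-H8 at 1.43 Å (0.30), C8-H8 at 1.23 Å (0.60).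

The top of the path is close by, and the calculation finds that the transition state comes at 55% of the stretch of the path in which the bonds change. By the measure of the bonds themselves, judged by how far the bond changes have come, the transition state is central. For the hydrogen between its two neighbours, C8-H8 and N6-H8 are about equally far along at the transition state. For the height of the top the calculation gives a barrier of 34.9 kcal/mol in electronic energy above the complex of the two partners at B3LYP-D3(BJ)/def2-SVP in the gas phase. On the same geometries the calculation gives a barrier of 40.3 kcal/mol in electronic energy above the complex of the two partners at ωB97M-V/def2-TZVP//B3LYP-D3(BJ)/def2-SVP in the gas phase.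

What remains is the product end, where the thing to look at is the distance of H8 from each of its two neighbours and the length of the link between the two former molecules: the calculation finds that at 97% of the stretch of the path in which the bonds change the electronic energy at B3LYP-D3(BJ)/def2-SVP in the gas phase is 0.9 kcal/mol above the complex of the two partners, with C1-C8 at 1.74 Å (bond order 0.87), N6-H8 at 1.02 Å (0.86), C8-H8 at 1.96 Å (0.04).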